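The bonds to be made in `O=c1c2ccccc2[nH]c(c1)CC[CH:8]=[CH2:5].Fc1ccc([C:3]#[N+:9][O-:4])cc1>>c1(c2ccccc2[nH]c(c1)CC[C@H:8]1[O:4][N:9]=[C:3](c2ccc(F)cc2)[CH2:5]1)=O` are C5-C3 and C8-O4, and none has to break outright. The C5-C8 double bond falls to a single bond. The C3-N9 triple bond of the left side is drawn as a double bond on the right. N9-O4 is drawn as a single bond on both sides, with formal charges on N9 and O4 on the left alone. As drawn, the step is a cycloaddition of a nitrile oxide to a terminal alkene.

The reacting atoms have different neighbours. In the substrate, C5 is a terminal methylene carbon, while C8 carries one hydrogen and a two-carbon chain. That chain joins C8 to the ring carbon beside the ring nitrogen. In the fluorophenyl nitrile oxide, C3 bears the fluorophenyl ring and no hydrogen, and N9 joins C3 to O4, which has no further substituent. The drawn product holds a new five-membered ring. A neural network potential named OrbMol v2 supplied the structures and energies. The potential mimics ωB97M-V/def2-TZVPD. Energies and geometries both include a correction from a small network taught on related steps at the potential's target DFT level.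

Does the new bond to the terminal carbon C5 differ in length from the new bond to the substituted carbon C8? The transition state has lengths of 2.20 Å for C5-C3 and 2.30 Å for C8-O4. The product has C5-C3 measuring 1.51 Å at the end of the path and a C8-O4 distance of 1.45 Å at the end of the path.

GFN2-xTB provided both the charges and the Wiberg bond orders. What bond orders do the new bonds carry at the saddle point, and what do the bonds inside the partners carry there? The new bonds show a bond order of 0.25 for C5-C3 in the transition state and a bond order of 0.17 for C8-O4. Inside the partners, the bonds show a bond order of 1.71 for C5-C8, a bond order of 2.07 for C3-N9 and a bond order of 1.39 for N9-O4.

Which partner gives up electrons in this picture? The substrate has given up electron density at the transition state, and the fluorophenyl nitrile oxide has taken up electron density at the saddle point.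

How high is the barrier, and where does the energy of the product side lie? Gas-phase electronic energy is meant, measured from the separate molecules. The calculation gives the step a 12.3 kcal/mol barrier. The computed balance of the step is an energy of reaction of -54.3 kcal/mol, between the isolated, relaxed molecules of the two sides. The path began from a single initial conformer.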